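How do I read this step from its two structures, and what sits at each atom that takes part?

Start from the drawing, `C[Se@@:7](=[O:5])[CH2:6]/[CH:1]=[CH:9]/c1ccccc1F>>C[Se:7][O:5][C@@H:9](c1ccccc1F)[CH:1]=[CH2:6]`: on the left, Se7 carries a methyl group, the oxygen O5 and the methylene carbon C6, and C6 is joined to C1 of a carbon-carbon double bond whose other carbon, C9, bears an ortho-fluorophenyl group.

The step drawn here, read from left to right, is a [2,3]-sigmatropic rearrangement of an allylic sulfoxide or selenoxide (the Mislow-Evans type).

The molecule on the left is a selenoxide with a stereocentre at selenium, and its double bond is drawn trans, with C6 and the aryl group on opposite sides. The molecule on the right is an open-chain selenenate ester: O5 links the methylselenyl group to C9, and C9 bears a vinyl group made up of C1 and C6. On the product side, the new bond is C9-O5, which forms between the oxygen and the aryl-bearing carbon. The bond C6-Se7 breaks, leaving selenium with only the methyl group and O5 as partners. C1-C6 rises to a double bond, C9-C1 drops to a single bond, and Se7-O5 drops to a single bond. C9 is a stereocentre on the right, with a hydrogen, O5, C1 and the aryl group around it.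

A reaction energy is the difference between the reactant and the product, each at its lowest located minimum; one set of geometries, optimised at B3LYP-D3(BJ)/def2-SVP, serves both levels; the energies are electronic, in the gas phase. This step's reaction energy reads -13.5 kcal/mol at B3LYP-D3(BJ)/def2-SVP and -7.3 kcal/mol at B3LYP-D3(BJ)/def2-TZVP, a shift of +6.2 kcal/mol. Over 139 counted steps of this class, the median shift is +11.6 kcal/mol and eight of ten fall between +6.5 kcal/mol and +13.0 kcal/mol; among those counted, this step lies under that span. On a further step of the class, add 11.6 kcal/mol to its reaction energy at B3LYP-D3(BJ)/def2-SVP to estimate the one at B3LYP-D3(BJ)/def2-TZVP, give or take 5.1 kcal/mol, as far as that span reaches from the median; that margin is on the change of level alone. This step by the rule: -13.5 kcal/mol plus 11.6 kcal/mol comes to -1.9 kcal/mol; the calculation at B3LYP-D3(BJ)/def2-TZVP has -7.3 kcal/mol, a gap of 5.4 kcal/mol, outside the margin.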